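`C=C(O)/[C:2](C)=[CH:6]/[C:4](=C)[CH:1]=O`

The bonds that change lie in a ring of four carbon atoms: C1, C2, C6 and C4. In the reactant `C=C(O)/[C:2](C)=[CH:6]/[C:4](=C)[CH:1]=O`, the formyl carbon C1 is attached to C4, which also carries a terminal methylene group through a double bond. C4 is singly bonded to C6, and C6 is doubly bonded to C2. C2 bears a methyl group and the enol unit, a carbon with a hydroxyl group and a methylene group of its own. In the product `C=C(O)[C:2](C)([CH:1]=O)[CH:6]=[C:4]=C`, the formyl group stands on C2, now a carbon with four single bonds, and C6, C4 and the old methylene carbon make up an allene.

Read from the drawings, the step is a shift of the formyl group across three carbons. C2-C1 forms. C4-C1 breaks. C4-C6 rises to a double bond, and C2-C6 drops to a single bond. The drawings leave several things open. How long are the two bonds to C1 at the saddle point? Which of them has come further in its change? Does the migrating carbon carry charge there?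

On the distances, the calculation gives C2-C1 at 2.07 Å and C4-C1 at 2.04 Å at the transition state. For what comes next, the bond orders are of Wiberg's kind, in the IAO basis and the charges are IAO charges, at B3LYP-D3(BJ)/def2-SVP on the data set's geometries. By this count the saddle point has a C2-C1 bond order of 0.39 at the transition state and a C4-C1 bond order of 0.39. On how far each has come: C2-C1 has made 41% of its change in bond order, and C4-C1 has made 62% of its change in bond order. In the comparison of the two, at the transition state, C4-C1 is further along than C2-C1. The two bonds of the carbon backbone show a C4-C6 bond order of 1.37 at the transition state and a C2-C6 bond order of 1.19. As to where the saddle point stands between the two sides, this is a central transition state. On the question of charge, the calculation gives a charge of 0.25 e on C1 at the transition state, beside a charge of -0.05 e on C4 and a charge of -0.06 e on C2.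

How high is the saddle point, and how do the two sides compare? On the energies, what follows is electronic energy at B3LYP-D3/TZVP in the gas phase wherever nothing else is named, with each barrier counted from the reactant as the data set optimised it on its own. The energies are the RGD1 data set's own, at B3LYP-D3/TZVP; the set assigned the saddle point to this reaction with a trained classifier and reports no path followed from it at a DFT level; bond orders and charges are ours, at B3LYP-D3(BJ)/def2-SVP on the data set's geometries. For the forward shift the calculation gives a barrier of 73.0 kcal/mol in electronic energy at B3LYP-D3/TZVP in the gas phase (above the reactant as the data set optimised it on its own). Between the conjugated aldehyde and the allene it gives a reaction energy of 20.7 kcal/mol in electronic energy at B3LYP-D3/TZVP in the gas phase (between the molecules of the two sides, each as the data set optimised it on its own). For the way back, with the formyl group returned to C4, it gives a 52.3 kcal/mol reverse barrier in electronic energy at B3LYP-D3/TZVP in the gas phase (above the product as the data set optimised it on its own).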